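Which bonds must be made and broken in `C[SiH:8](C)[C@H:3]1[CH:1]=[CH:4][CH:5]=[C:6]1C=O>>C[SiH:8](C)[C@@:6]1(C=O)[CH:3]=[CH:1][CH:4]=[CH:5]1`? Si8-C6 forms and Si8-C3 breaks. The dimethylsilyl group leaves C3 and arrives on C6, the ring carbon that holds the aldehyde group. The double bonds have to move as well: C3-C1 rises to a double bond, C5-C4 rises to a double bond, C6-C5 drops to a single bond and C4-C1 drops to a single bond. A five-membered ring of carbon atoms stands on both sides of the arrow. The step drawn here, read from left to right, is a [1,5]-sigmatropic shift of a silyl group around a cyclopentadiene ring.

What has to be known before any energy means anything? Where the structures come from. The saddle point and the minima on both sides were optimised at B3LYP-D3(BJ)/def2-SVP in the gas phase, and each further level below is a single point on those same geometries. Three questions stay open. How high is the barrier at the geometry's own level? What does each further level give for it? And how far does each of those numbers stand from the one at the geometry's own level?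

Energies are given in electronic energy at B3LYP-D3(BJ)/def2-SVP in the gas phase, unless something else is named, and a barrier is counted from the reactant at its lowest located minimum. For the step as drawn, the calculation arrives at a barrier in electronic energy above the reactant at its lowest located minimum at B3LYP-D3(BJ)/def2-SVP in the gas phase that comes to 16.2 kcal/mol. What becomes of that number when only the basis set is changed? Two levels answer this. One of them comes out with a barrier in electronic energy above the reactant at its lowest located minimum at B3LYP-D3(BJ)/6-31G(d)//B3LYP-D3(BJ)/def2-SVP in the gas phase that comes to 16.5 kcal/mol. The other comes out with a barrier in electronic energy above the reactant at its lowest located minimum at B3LYP-D3(BJ)/def2-TZVP//B3LYP-D3(BJ)/def2-SVP in the gas phase that comes to 16.3 kcal/mol. And what of the levels that carry a different name altogether? Three remain. The calculation has a barrier in electronic energy above the reactant at its lowest located minimum at PBE0-D3(BJ)/def2-SVP//B3LYP-D3(BJ)/def2-SVP in the gas phase that comes to 13.9 kcal/mol. Beside it stands a barrier in electronic energy above the reactant at its lowest located minimum at M06-2X/6-311+G(d,p)//B3LYP-D3(BJ)/def2-SVP in the gas phase that comes to 13.2 kcal/mol. The last of the three brings a barrier in electronic energy above the reactant at its lowest located minimum at ωB97X-D/6-311+G(d,p)//B3LYP-D3(BJ)/def2-SVP in the gas phase that comes to 16.1 kcal/mol.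

A barrier leaves the end of the step unknown. What separates `C[SiH](C)[C@H]1C=CC=C1C=O` from `C[SiH](C)C1(C=O)C=CC=C1`? The calculation reports a reaction energy of 6.9 kcal/mol in electronic energy between the separate, relaxed molecules of the two sides at B3LYP-D3(BJ)/def2-SVP in the gas phase. The two changes of basis set bring a reaction energy of 7.1 kcal/mol in electronic energy between the separate, relaxed molecules of the two sides at B3LYP-D3(BJ)/6-31G(d)//B3LYP-D3(BJ)/def2-SVP in the gas phase and a reaction energy of 6.7 kcal/mol in electronic energy between the separate, relaxed molecules of the two sides at B3LYP-D3(BJ)/def2-TZVP//B3LYP-D3(BJ)/def2-SVP in the gas phase. The three remaining levels bring a reaction energy of 6.2 kcal/mol in electronic energy between the separate, relaxed molecules of the two sides at PBE0-D3(BJ)/def2-SVP//B3LYP-D3(BJ)/def2-SVP in the gas phase, a reaction energy of 4.2 kcal/mol in electronic energy between the separate, relaxed molecules of the two sides at M06-2X/6-311+G(d,p)//B3LYP-D3(BJ)/def2-SVP in the gas phase and a reaction energy of 5.4 kcal/mol in electronic energy between the separate, relaxed molecules of the two sides at ωB97X-D/6-311+G(d,p)//B3LYP-D3(BJ)/def2-SVP in the gas phase.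

There remains the sceptic's own question: how far does each barrier stand from the one at the geometry's own level, taken in the same order? Beginning with the basis sets, in electronic energy in the gas phase, the change from B3LYP-D3(BJ)/def2-SVP to B3LYP-D3(BJ)/6-31G(d)//B3LYP-D3(BJ)/def2-SVP moves the barrier, counted from the reactant at its lowest located minimum, by 0.3 kcal/mol, which counts as about the same. For the second of them, in electronic energy in the gas phase, the change from B3LYP-D3(BJ)/def2-SVP to B3LYP-D3(BJ)/def2-TZVP//B3LYP-D3(BJ)/def2-SVP moves the barrier, counted from the reactant at its lowest located minimum, by 0.1 kcal/mol, which counts as about the same. Among the remaining three, in electronic energy in the gas phase, the change from B3LYP-D3(BJ)/def2-SVP to PBE0-D3(BJ)/def2-SVP//B3LYP-D3(BJ)/def2-SVP lowers the barrier, counted from the reactant at its lowest located minimum, by 2.3 kcal/mol. Next, in electronic energy in the gas phase, the change from B3LYP-D3(BJ)/def2-SVP to M06-2X/6-311+G(d,p)//B3LYP-D3(BJ)/def2-SVP lowers the barrier, counted from the reactant at its lowest located minimum, by 3.0 kcal/mol. Finally, in electronic energy in the gas phase, the change from B3LYP-D3(BJ)/def2-SVP to ωB97X-D/6-311+G(d,p)//B3LYP-D3(BJ)/def2-SVP moves the barrier, counted from the reactant at its lowest located minimum, by 0.1 kcal/mol, which counts as about the same.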